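The question is which bonds change, and between which atoms, in the step `C/[C:2](=[N:1]\O)[CH2:4][C:9]#N>>C[C:2]([N:1](O)[C:9]#N)=[CH2:4]`. C2 bears a methyl group and is doubly bonded to N1; N1 bears a hydroxyl group, drawn on the same side of that double bond as the methyl group. C4 is a methylene carbon that links C2 to C9, and C9 is the carbon of a cyano group. The steps of its class are taken from two public data sets and computed anew: those in which the same pattern of bonds between the same elements forms, breaks and changes in order. The reactant is a ketone oxime with a nitrile at the end of one of its two carbon arms. The product is an isomer of it, a cyanamide: the cyano group has moved from C4 to N1, the atom two bonds away along the chain. C4-C9 breaks and N1-C9 forms. C2-N1 drops to a single bond, and C4-C2 rises to a double bond. At the saddle point the reacting atoms N1, C2, C4 and C9 form a ring of four atoms. Neither drawn molecule holds a ring. No hydrogen changes place: C4 keeps both of its hydrogens, and the hydroxyl hydrogen stays on its oxygen. The methyl group on C2, the hydroxyl group on N1 and the triple bond from C9 to its nitrogen stand unchanged on both sides of the arrow. In the product C4 is the methylene end of a carbon-carbon double bond, and N1 bears three single bonds: to C2, to its hydroxyl oxygen and to C9. Counted from the minimum at the reactant end of the path: electronic energies, gas phase, geometries from B3LYP-D3(BJ)/def2-SVP throughout. Between B3LYP/def2-SVP and B3LYP-D3(BJ)/def2-SVP this step's barrier moves by -0.2 kcal/mol: from 69.2 kcal/mol to 69.0 kcal/mol. For that change the class's median is -0.1 kcal/mol over 282 steps computed alike; eight of ten lie between -0.8 kcal/mol and +0.5 kcal/mol; this step lies inside that span. The class's median move, -0.1 kcal/mol, is small: what counts on a next step of this class computed alike is the allowance: the barrier at B3LYP/def2-SVP with the median added came within 0.7 kcal/mol of the barrier at B3LYP-D3(BJ)/def2-SVP in eight of ten or more of these steps. This step's own sum, 69.1 kcal/mol, misses its barrier at B3LYP-D3(BJ)/def2-SVP by 0.1 kcal/mol: within the allowance; with nothing added the two barriers lie 0.2 kcal/mol apart; this step is one of the 282 steps counted.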